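Five atoms make up the ring in which the bonds change at the saddle point of `C=C/[CH:8]=[N+:9](/C)[O-:1].CS(=O)(=O)[C:7](C)=[CH2:4]>>C=C[C@@H:8]1[N:9](C)[O:1][CH2:4][C@:7]1(C)S(C)(=O)=O`: C8, N9, O1, C4 and C7. The step drawn here, read from left to right, is a 1,3-dipolar cycloaddition of a nitrone to an alkene. On the left, C8 carries a vinyl group and a hydrogen and is doubly bonded to N9, which bears a methyl group and O1; N9 has a formal plus charge and O1 a formal minus charge. The alkene has its double bond between C7, which carries a methyl group and the methylsulfonyl group, and the methylene end C4. Two bonds form, C8-C7 and O1-C4, and they close a five-membered ring in the product. C8-N9 drops to a single bond, and C7-C4 drops to a single bond. The saddle point has the exo shape, with the methylsulfonyl group as the reference group on the alkene. The saddle point and the minima on both sides were optimised at B3LYP-D3(BJ)/def2-SVP, and every other level here is a single point on those geometries. How high is the barrier at each level, what reaction energy does each level give, and how far does each barrier lie from the one at the level of the optimisation?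

Unless something else is named, an energy here is an electronic energy at B3LYP-D3(BJ)/def2-SVP in the gas phase and a barrier is counted from the separated molecules. The calculation assigns the step a barrier that comes to 8.5 kcal/mol above the separated molecules, in electronic energy at B3LYP-D3(BJ)/def2-SVP in the gas phase. Two further levels keep the basis set of the optimisation and use other density functionals. The first of them gives a barrier that comes to 7.2 kcal/mol above the separated molecules, in electronic energy at PBE0-D3(BJ)/def2-SVP//B3LYP-D3(BJ)/def2-SVP in the gas phase. The second gives a barrier that comes to 10.6 kcal/mol above the separated molecules, in electronic energy at ωB97X-D/def2-SVP//B3LYP-D3(BJ)/def2-SVP in the gas phase. A third level differs in both density functional and basis set, and there the step has a barrier that comes to 12.3 kcal/mol above the separated molecules, in electronic energy at M06-2X/6-311+G(d,p)//B3LYP-D3(BJ)/def2-SVP in the gas phase.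

Now the reaction energies, taken in the same order. The level of the optimisation gives a reaction energy that comes to -26.8 kcal/mol between the separate, relaxed molecules of the two sides, in electronic energy at B3LYP-D3(BJ)/def2-SVP in the gas phase. The first single-point level gives a reaction energy that comes to -33.1 kcal/mol between the separate, relaxed molecules of the two sides, in electronic energy at PBE0-D3(BJ)/def2-SVP//B3LYP-D3(BJ)/def2-SVP in the gas phase. The second yields a reaction energy that comes to -33.2 kcal/mol between the separate, relaxed molecules of the two sides, in electronic energy at ωB97X-D/def2-SVP//B3LYP-D3(BJ)/def2-SVP in the gas phase. The third yields a reaction energy that comes to -30.8 kcal/mol between the separate, relaxed molecules of the two sides, in electronic energy at M06-2X/6-311+G(d,p)//B3LYP-D3(BJ)/def2-SVP in the gas phase.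

Each of the three single-point barriers can now be set against the barrier at the level of the optimisation. Going from B3LYP-D3(BJ)/def2-SVP to PBE0-D3(BJ)/def2-SVP//B3LYP-D3(BJ)/def2-SVP, in electronic energy in the gas phase, lowers the barrier, counted from the separated molecules, by 1.3 kcal/mol. Next, going from B3LYP-D3(BJ)/def2-SVP to ωB97X-D/def2-SVP//B3LYP-D3(BJ)/def2-SVP, in electronic energy in the gas phase, raises the barrier, counted from the separated molecules, by 2.1 kcal/mol. Finally, going from B3LYP-D3(BJ)/def2-SVP to M06-2X/6-311+G(d,p)//B3LYP-D3(BJ)/def2-SVP, in electronic energy in the gas phase, raises the barrier, counted from the separated molecules, by 3.8 kcal/mol.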